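Student: How high is the barrier for this step, and how far does the number differ from one level of theory to the next?

Tutor: Let us begin with the two molecules and leave the numbers for later. The ring partner is `O=c1o[cH:5][cH:4][cH:3][cH:7]1`, a six-membered ring that holds an ester group. In that ring, C5 is bonded to the ring oxygen and C7 to the carbonyl carbon, with C3 and C4 lying between them. The other partner is `CN(C)/[CH:9]=[CH:6]/C#N`. There, C9 carries the dimethylamino group, C6 carries the cyano group, and a double bond joins the two atoms. Now put both sides next to each other: `O=c1o[cH:5][cH:4][cH:3][cH:7]1.CN(C)/[CH:9]=[CH:6]/C#N>>CN(C)[C@@H:9]1[C@@H:5]2OC(=O)[C@@H:7]([CH:3]=[CH:4]2)[C@H:6]1C#N`. As drawn, from left to right, this step is a Diels-Alder reaction of a 2-pyrone with an alkene. Read the drawing atom by atom. In the product, C7-C6 is a new bond and C5-C9 is a new bond. C6-C9 drops to a single bond. C3-C4 rises to a double bond, while C7-C3 drops to a single bond and C4-C5 drops to a single bond. The ester group stays in the product, as a bridge between C5 and C7.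

The drawing tells us which atoms are involved, and it leaves two questions open. How high is the saddle point between the two sides, and what sign does the reaction energy take at each level? The saddle point and the minima on both sides were optimised at B3LYP-D3(BJ)/def2-SVP, and every other level here is a single point on those geometries. Energies are given in electronic energy at B3LYP-D3(BJ)/def2-SVP in the gas phase, unless something else is named, and a barrier is counted from the separated molecules. On those geometries, the calculation yields a barrier of 24.3 kcal/mol above the separated molecules, in electronic energy at B3LYP-D3(BJ)/def2-SVP in the gas phase. For the step as a whole, the calculation arrives at a reaction energy of -9.3 kcal/mol between the separate, relaxed molecules of the two sides, in electronic energy at B3LYP-D3(BJ)/def2-SVP in the gas phase.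

Next, keep the same geometries and change the basis set. What appears there for the saddle point? On those geometries, the saddle point comes with a barrier of 29.0 kcal/mol above the separated molecules, in electronic energy at B3LYP-D3(BJ)/def2-TZVP//B3LYP-D3(BJ)/def2-SVP in the gas phase. The two sides of the step are separated by a reaction energy of -3.1 kcal/mol between the separate, relaxed molecules of the two sides, in electronic energy at B3LYP-D3(BJ)/def2-TZVP//B3LYP-D3(BJ)/def2-SVP in the gas phase. In electronic energy in the gas phase, the change from B3LYP-D3(BJ)/def2-SVP to B3LYP-D3(BJ)/def2-TZVP//B3LYP-D3(BJ)/def2-SVP raises the barrier, counted from the separated molecules, by 4.7 kcal/mol.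

What about the next level, on those same geometries? Here the saddle point stands at a barrier of 36.4 kcal/mol above the separated molecules, in electronic energy at B3LYP/6-31G(d)//B3LYP-D3(BJ)/def2-SVP in the gas phase. The step itself comes out with a reaction energy of 0.7 kcal/mol between the separate, relaxed molecules of the two sides, in electronic energy at B3LYP/6-31G(d)//B3LYP-D3(BJ)/def2-SVP in the gas phase. In electronic energy in the gas phase, the change from B3LYP-D3(BJ)/def2-SVP to B3LYP/6-31G(d)//B3LYP-D3(BJ)/def2-SVP raises the barrier, counted from the separated molecules, by 12.1 kcal/mol.

One more level remains. For the saddle point, the calculation on the same geometries yields a barrier of 23.9 kcal/mol above the separated molecules, in electronic energy at M06-2X/6-31G(d)//B3LYP-D3(BJ)/def2-SVP in the gas phase. The step carries a reaction energy of -18.5 kcal/mol between the separate, relaxed molecules of the two sides, in electronic energy at M06-2X/6-31G(d)//B3LYP-D3(BJ)/def2-SVP in the gas phase. In electronic energy in the gas phase, the change from B3LYP-D3(BJ)/def2-SVP to M06-2X/6-31G(d)//B3LYP-D3(BJ)/def2-SVP moves the barrier, counted from the separated molecules, by 0.4 kcal/mol, which counts as about the same. Outside that comparison, ωB97M-V/def2-TZVP, which benchmarks usually find more accurate, gives this step a barrier of 27.9 kcal/mol and a reaction energy of -16.6 kcal/mol on the same geometries.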